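A: The forecaster saw the structures, the bonds that change, the level, the medium and what was asked. It saw no number of the calculation.

B: Then give me the structures first, and we can reason along the same lines.

A: The step as drawn is `F[C:4](=[CH2:1])/[CH:3]=[CH:6]/COC/[CH:5]=[CH:2]/F>>F[C:4]1=[CH:3][C@H:6]2COC[C@H:5]2[C@H:2](F)[CH2:1]1`.

B: Read it for me. What is joined to what in the open chain?

A: C1 is a methylene end doubly bonded to C4, and C4 bears a fluorine. C4 is singly bonded to C3, and C3 is doubly bonded to C6. A chain of carbon, oxygen and carbon runs from C6 to C5. C5 is doubly bonded to C2, which bears the second fluorine.

B: And what has to change to reach the product?

A: Two bonds form. C1-C2 forms and closes a six-membered ring, and C6-C5 forms and closes a five-membered ring that holds the oxygen. C4-C3 rises to a double bond, while C1-C4, C3-C6 and C2-C5 each drop to a single bond.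

B: What kind of step is that?

A: As drawn, from left to right, this step is an intramolecular Diels-Alder reaction.

B: What did the forecaster make of the barrier from the drawing alone?

A: The forecaster reasoned that the fluorine on C2 would activate its alkene less than an ester or cyano group would. The forecaster assumed that the diene unit would first have to reach its s-cis conformation at a cost in energy. It expected the short chain to add a further cost at the transition state. It expected the tether to help through entropy, but it expected these costs to outweigh that help.

B: And the two forming bonds? What lengths were in its mind, and on what grounds?

A: The forecaster reasoned that the short chain would hold C6 and C5 close, so it expected C6-C5 to be the shorter of the two forming bonds. The forecaster thought the fluorine on C2 would slightly lengthen C1-C2.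

B: Where on the path did it put the saddle point?

A: The forecaster judged that a step neither strongly exothermic nor strongly activated should have a central transition state.

B: Now the calculation. How high is the climb?

A: Unless the sentence names something else, read every energy as free energy (harmonic, 1 atm) at ωB97X-D/def2-SVP on geometries from B3LYP-D3(BJ)/def2-SVP in the gas phase and every barrier as measured from the reactant at its lowest located minimum. The climb comes out as a barrier of 33.0 kcal/mol above the reactant at its lowest located minimum, in free energy (harmonic, 1 atm) at ωB97X-D/def2-SVP//B3LYP-D3(BJ)/def2-SVP in the gas phase. The blind forecast of 29.0 kcal/mol for the barrier in free energy (harmonic, 1 atm) above the reactant at its lowest located minimum at ωB97X-D/def2-SVP//B3LYP-D3(BJ)/def2-SVP in the gas phase came out 4.0 kcal/mol too low.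

B: And where does the step end in energy?

A: The step closes with a reaction energy that comes to -39.3 kcal/mol between the reactant and the product, each at its lowest located minimum, in free energy (harmonic, 1 atm) at ωB97X-D/def2-SVP//B3LYP-D3(BJ)/def2-SVP in the gas phase. At this level, that is further downhill than the forecaster's guess of a step that is not strongly exothermic.

B: Take the saddle point next. How long are the two forming bonds there?

A: The calculation gives a C1-C2 distance of 2.21 Å at the transition state. The forecast of 2.35 Å for C1-C2 came out 0.14 Å too long, which counts as a hit. The other forming bond comes with a C6-C5 distance of 2.26 Å. The forecast of 2.20 Å for C6-C5 came out 0.06 Å too short, which counts as a hit. Side by side, C1-C2 at the transition state, 2.21 Å, is shorter than C6-C5, 2.26 Å.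

B: What do those bonds reach in the end?

A: The optimised product has a C1-C2 distance of 1.52 Å at the product end of the path and a C6-C5 distance of 1.55 Å.

B: Then the look of the saddle point itself. What can you say about the bonding there?

A: By bond order is meant the Wiberg bond order in the IAO basis, by charge the IAO charge, at B3LYP-D3(BJ)/def2-SVP. The two forming bonds show a bond order of 0.37 for C1-C2 at the transition state and a bond order of 0.33 for C6-C5. The bonds of the open chain carry a bond order of 1.34 for C4-C3, a bond order of 1.46 for C1-C4 and a bond order of 1.49 for C3-C6, and the bond between the last two carbons of the chain's far end has a bond order of 1.48 for C2-C5.

B: Do the charges on the atoms that meet add anything?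

A: For C1 the path starts with a charge of -0.35 e on C1 at the reactant end of the path and reaches a charge of -0.31 e on C1 at the transition state. For C2 it starts with a charge of 0.16 e on C2 at the reactant end of the path and reaches a charge of 0.16 e on C2 at the transition state.

B: How far along are the forming bonds, then?

A: C1-C2 has covered 37% of the way to its product bond order, and C6-C5 has covered 34% of the way to its product bond order. In the calculation, C1-C2 and C6-C5 are about equally far along at the transition state. Along the path the bonds change in one stage. On average the two forming bonds stand at 35% of their change in bond order at the transition state.

B: And its place on the path?

A: The blind forecast that the transition state would be central does not hold: the saddle point is early.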